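Let us start with what we can draw. On the board we have `N#CC[N:2]=[N+:4]=[N-:3]` and `CCC[C:7]1=[CH:1]CCC1`. In the azide a chain of three nitrogens runs N2, N4, N3. N2 carries the cyanomethyl group, N3 stands bare at the end of the chain, and N4 stands between them. In the alkene the double bond is C1-C7, inside a ring of five carbons. C7 carries the propyl group and a ring carbon, while C1 carries one hydrogen and a ring carbon. So the two ends of the double bond differ, and the two ends of the azide differ too.

That leaves us two orientations, and we can write each one out. The path we call propyl-bearing carbon at terminal nitrogen is `N#CC[N:2]=[N+:4]=[N-:3].CCC[C:7]1=[CH:1]CCC1>>CCC[C@:7]12CCC[C@H:1]1[N:2](CC#N)[N:4]=[N:3]2`: N2-C1 forms and N3-C7 forms, ending in `CCC[C@]12CCC[C@H]1N(CC#N)N=N2`. The rival path, propyl-bearing carbon at substituted nitrogen, is `N#CC[N:2]=[N+:4]=[N-:3].CCC[C:7]1=[CH:1]CCC1>>CCC[C@@:7]12CCC[C@@H:1]1[N:3]=[N:4][N:2]2CC#N`: N2-C7 forms and N3-C1 forms, ending in `CCC[C@@:7]12CCC[C@@H:1]1[N:3]=[N:4][N:2]2CC#N`. In both products the new ring has five atoms: C1, C7, N2, N4 and N3. On both sides of the fork C1-C7 drops to a single bond and N2-N4 drops to a single bond. In the substituted-nitrogen product the cyanomethyl group and the propyl group stand on neighbouring ring atoms, N2 and C7. In the other product N2 is bonded to C1, the carbon with the hydrogen.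

What would one guess from the structures alone? The forecaster reasoned that the alkyl groups would push electron density into the double bond, and that the alkene would be the donor partner. It reasoned that the cyanomethyl group would sharpen the acceptor role of the azide. The forecaster expected the larger share of the donor orbital on C1 and expected C7 to carry partial positive character as bonding develops. The forecaster thought that N3 would be the electrophilic end and that N2 would be the comparatively nucleophilic one. N3 should then meet C1 and N2 should close onto C7. The forecaster judged that this electronic matching would outweigh any gain from keeping the cyanomethyl group away from the propyl group. The forecaster expected that the path with the propyl-bearing carbon at substituted nitrogen would have the lower barrier.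

Unless something else is named, an energy here is an electronic energy at ωB97M-V/def2-TZVP on geometries from B3LYP-D3(BJ)/def2-SVP in the gas phase and a barrier is counted from the separated molecules. Concerning the two barriers, the blind forecast that the propyl-bearing carbon at substituted nitrogen path would have the lower barrier does not hold: the barrier in electronic energy above the separated molecules at ωB97M-V/def2-TZVP//B3LYP-D3(BJ)/def2-SVP in the gas phase on the propyl-bearing carbon at terminal nitrogen path, 16.9 kcal/mol, and that on the propyl-bearing carbon at substituted nitrogen path, 16.4 kcal/mol, are about the same.

Now we walk each path to its transition state, where the reacting atoms form a ring of five atoms. As a convention for the board, bond orders are Wiberg bond orders in the IAO basis and charges are IAO charges, at B3LYP-D3(BJ)/def2-SVP. Two new bonds are being made on each path, and we take them one path at a time. N2-C1 has covered 29% of the way to its product bond order at the transition state of the propyl-bearing carbon at terminal nitrogen path, and N3-C7 has covered 34% of the way to its product bond order. Turning to the rival path, N2-C7 has covered 27% of the way to its product bond order at the transition state of the propyl-bearing carbon at substituted nitrogen path, and N3-C1 has covered 36% of the way to its product bond order. Where does that place the saddle points along the way? The transition state is early in both paths.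

What about the nitrogen ends? The two paths are about the same in the charge on N2 and the charge on N3, all at the transition state. The alkene carbons are where we look next. At C1 and C7 the calculation places a charge of -0.10 e on C1 at the transition state of the propyl-bearing carbon at terminal nitrogen path and a charge of 0.02 e on C7. On the rival path, C1 and C7 carry a charge of -0.15 e on C1 at the transition state of the propyl-bearing carbon at substituted nitrogen path and a charge of 0.07 e on C7.

We can now set the two barriers side by side. The barrier in electronic energy above the separated molecules at ωB97M-V/def2-TZVP//B3LYP-D3(BJ)/def2-SVP in the gas phase of the propyl-bearing carbon at substituted nitrogen path and that of the propyl-bearing carbon at terminal nitrogen path lie 0.5 kcal/mol apart, which counts as about the same. Can we name one path from these barriers? The propyl-bearing carbon at substituted nitrogen path and the propyl-bearing carbon at terminal nitrogen path lie too close to name a winner.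

The two products remain to be compared, each drawn above with its new ring. The reaction energy in electronic energy between the separate, relaxed molecules of the two sides at ωB97M-V/def2-TZVP//B3LYP-D3(BJ)/def2-SVP in the gas phase on the propyl-bearing carbon at substituted nitrogen path, -36.3 kcal/mol, is higher than that on the propyl-bearing carbon at terminal nitrogen path, -38.7 kcal/mol. As a last look at the two barriers, the barrier in electronic energy above the separated molecules at B3LYP-D3(BJ)/def2-SVP in the gas phase on the propyl-bearing carbon at terminal nitrogen path, 10.3 kcal/mol, and that on the propyl-bearing carbon at substituted nitrogen path, 9.7 kcal/mol, are about the same.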